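I start with what sits on the reacting atoms. In `C[CH:2]=[C:3]=O`, C2 carries a methyl group and one hydrogen, and C3 stands next to it with its double bond to oxygen. In `CC(C)[CH:8]=[O:6]`, C8 carries an isopropyl group and one hydrogen, and O6 is the aldehyde oxygen. Two bonds form: C2-C8 joins the two carbons, and C3-O6 joins the ketene carbon to the aldehyde oxygen. C2-C3 drops to a single bond. C8-O6 drops to a single bond as well. The product `CC(C)[C@@H:8]1[O:6][C:3](=O)[C@@H:2]1C` is a four-membered ring of C2, C3, O6 and C8, with the methyl group on C2, the isopropyl group on C8 and a carbonyl oxygen on C3.

The saddle point of this step and the minima on both sides were optimised at B3LYP-D3(BJ)/def2-SVP. Each other level here is a single point on those same structures: B3LYP-D3(BJ)/def2-TZVP, ωB97X-D/6-311+G(d,p) and ωB97X-D/def2-TZVP. A barrier quoted in a paper is always a barrier at some level, and that is what I want to see for this one saddle point. What does a change of basis set alone do to the barrier? What does a change to another method do? How far apart do the levels stand, and what is the reaction energy at each of them?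

Unless something else is named, an energy here is an electronic energy at B3LYP-D3(BJ)/def2-SVP in the gas phase, and a barrier is counted from the separated molecules. Start with the first of the single points: set against B3LYP-D3(BJ)/def2-SVP, B3LYP-D3(BJ)/def2-TZVP//B3LYP-D3(BJ)/def2-SVP raises the barrier, counted from the separated molecules, by 2.5 kcal/mol, both in electronic energy in the gas phase. Then comes the second: set against B3LYP-D3(BJ)/def2-SVP, ωB97X-D/6-311+G(d,p)//B3LYP-D3(BJ)/def2-SVP raises the barrier, counted from the separated molecules, by 5.2 kcal/mol, both in electronic energy in the gas phase. The third single point gives the remaining shift: set against B3LYP-D3(BJ)/def2-SVP, ωB97X-D/def2-TZVP//B3LYP-D3(BJ)/def2-SVP raises the barrier, counted from the separated molecules, by 5.2 kcal/mol, both in electronic energy in the gas phase.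

That leaves the barriers themselves, taken in the same order with the geometry's own level at the head: the barrier in electronic energy above the separated molecules in the gas phase, always with the saddle point and the minima on both sides as optimised at B3LYP-D3(BJ)/def2-SVP, comes to 19.9 kcal/mol at B3LYP-D3(BJ)/def2-SVP, 22.4 kcal/mol at B3LYP-D3(BJ)/def2-TZVP, 25.1 kcal/mol at ωB97X-D/6-311+G(d,p) and 25.1 kcal/mol at ωB97X-D/def2-TZVP.

The other quantity to read is the energy between the two ends of the step, with the two starting molecules on one side and the four-membered ring on the other. The starting figure is a -33.2 kcal/mol reaction energy in electronic energy between the separate, relaxed molecules of the two sides at B3LYP-D3(BJ)/def2-SVP in the gas phase. Then comes a -27.3 kcal/mol reaction energy in electronic energy between the separate, relaxed molecules of the two sides at B3LYP-D3(BJ)/def2-TZVP//B3LYP-D3(BJ)/def2-SVP in the gas phase. The third figure is a -34.0 kcal/mol reaction energy in electronic energy between the separate, relaxed molecules of the two sides at ωB97X-D/6-311+G(d,p)//B3LYP-D3(BJ)/def2-SVP in the gas phase. The last entry is a -33.7 kcal/mol reaction energy in electronic energy between the separate, relaxed molecules of the two sides at ωB97X-D/def2-TZVP//B3LYP-D3(BJ)/def2-SVP in the gas phase.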